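Here is the step on the board today: `COc1cccc([C:4]2=[CH:9][CH2:5][C:3](=[O:7])[C@H:8]2C)c1>>COc1cccc(/[C:4]([CH:9]=[CH2:5])=[CH:8]\C)c1.[C-:3]#[O+:7]`.

Which bonds have to be made and broken? C5-C3 and C8-C3 break, and no new pair of atoms is joined anywhere. What you get in their place is a change of order along the carbon chain: C5-C9 rises to a double bond, C4-C8 rises to a double bond, and C9-C4 drops to a single bond.

Now read the reactant with those labels in hand. You have a five-membered ring made of C3, C5, C9, C4 and C8. C3 is the carbonyl carbon, and it carries O7. On one side it is joined to C5, a methylene carbon; on the other side it is joined to C8, which bears a methyl group and one hydrogen and is a stereocentre as drawn. The ring double bond runs from C4 to C9, and C4 also carries the aryl ring, whose methoxy group stands meta to that link.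

What leaves? Cut both bonds at C3 and that carbon departs with O7 as carbon monoxide, and C3-O7 becomes the triple bond drawn in that small molecule. What stays behind? An open chain of four carbons, C5, C9, C4 and C8, with its double bonds at C5-C9 and C4-C8: a conjugated diene with the aryl group on C4 and the methyl group on C8. Do any hydrogens move? Count them: C5 keeps two, C9 keeps one, C8 keeps one. C8 has stopped being a stereocentre, and the C4-C8 double bond is drawn with a defined geometry. The aryl ring and its methoxy group take no part in the bond changes. So one ring opens and one small molecule leaves. How high is the barrier for this loss?

Each number in a solvent rests on single points at the gas-phase geometries, in electronic energy at B3LYP-D3(BJ)/def2-SVP, and is set against the gas phase; the barrier is counted from the minimum at the reactant end of the path; up to 0.5 kcal/mol counts as about the same. For this loss of carbon monoxide the calculation gives a barrier of 53.6 kcal/mol in the gas phase. In the conductor-like model acetonitrile raises the barrier by 2.3 kcal/mol and toluene raises it by 1.3 kcal/mol. In SMD acetonitrile raises the barrier by 3.7 kcal/mol and toluene raises it by 2.6 kcal/mol. The two continuum models part most for acetonitrile: SMD gives a barrier 1.4 kcal/mol higher than the conductor-like model. The charges are IAO charges. The labelled atoms are the ring carbons C3, C4, C5, C8 and C9 and the carbonyl oxygen O7, and at them C5-C3 and C8-C3 break, C5-C9 and C4-C8 rise to double bonds, C9-C4 drops to a single bond, and C3-O7 becomes the triple bond of carbon monoxide. At the transition state the labelled atoms bear 0.39 e less charge, signs aside, than at the reactant end of the path. Of every 100 steps computed alike whose labelled atoms bear over 0.10 e less charge, signs aside, at the transition state, acetonitrile in the conductor-like model lowers the barrier in 31, leaves it about the same in 35 and raises it in 34: this step is one of the 34 with the higher barrier; in SMD acetonitrile raises this step's barrier.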